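`C/[C:7](=[C:6](\N)O)[CH2:3][CH:1]=O`

Two bonds have to be made, C3-C6 and C7-C1, and one has to be given up, C3-C1. The labelled reaction is `C/[C:7](=[C:6](\N)O)[CH2:3][CH:1]=O>>C[C:7]1([CH:1]=O)[C:6](N)(O)[CH2:3]1`. In the reactant `C/[C:7](=[C:6](\N)O)[CH2:3][CH:1]=O` the methylene carbon C3 stands between the alkene carbon C7 and the aldehyde carbon C1, and C7 is doubly bonded to C6, the carbon that bears the amino and hydroxy groups. In the product `C[C:7]1([CH:1]=O)[C:6](N)(O)[CH2:3]1` the aldehyde group has left C3 and is attached to C7, while C3 has become bonded to C6, so C3, C6 and C7 make up a three-membered ring as drawn. The bond C6-C7 drops to a single bond in the same step. At the saddle point the reacting atoms form a ring of four atoms. The saddle point and the minima on both sides of it were optimised at B3LYP-D3(BJ)/def2-SVP in the gas phase; each further level enters as a single point on these geometries.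

Two questions are then open for this case. How high is the barrier of such a shift of an aldehyde group with ring closure? And by how much does the number depend on the level that is chosen for the energy? As to conventions, what follows is electronic energy at B3LYP-D3(BJ)/def2-SVP in the gas phase wherever nothing else is named, with each barrier counted from the minimum at the reactant end of the path.

The shifts are taken up one level at a time, beginning with the level that keeps the basis set of the optimisation. For that level, in electronic energy in the gas phase, the change from B3LYP-D3(BJ)/def2-SVP to B3LYP/def2-SVP//B3LYP-D3(BJ)/def2-SVP moves the barrier, counted from the minimum at the reactant end of the path, by 0.3 kcal/mol, which counts as about the same. The next level of the series brings both another functional and another basis set; here, in electronic energy in the gas phase, the change from B3LYP-D3(BJ)/def2-SVP to M06-2X/def2-TZVP//B3LYP-D3(BJ)/def2-SVP moves the barrier, counted from the minimum at the reactant end of the path, by 0.1 kcal/mol, which counts as about the same. For the remaining level, in electronic energy in the gas phase, the change from B3LYP-D3(BJ)/def2-SVP to ωB97M-V/def2-TZVP//B3LYP-D3(BJ)/def2-SVP moves the barrier, counted from the minimum at the reactant end of the path, by 0.6 kcal/mol, which counts as about the same.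

What has been shown is limited to these levels and this one saddle point. The barriers themselves come in the same sequence: with the saddle point and the minima on both sides kept as optimised at B3LYP-D3(BJ)/def2-SVP, the barrier in electronic energy above the minimum at the reactant end of the path in the gas phase comes to 68.0 kcal/mol at B3LYP-D3(BJ)/def2-SVP, 68.3 kcal/mol at B3LYP/def2-SVP, 68.1 kcal/mol at M06-2X/def2-TZVP and 68.6 kcal/mol at ωB97M-V/def2-TZVP.

The reaction energy is a separate matter, and it is quoted for each level in turn. The optimisation level yields a 9.9 kcal/mol reaction energy in electronic energy between the minima at the two ends of the path at B3LYP-D3(BJ)/def2-SVP in the gas phase. The single point with the same basis set has a 10.2 kcal/mol reaction energy in electronic energy between the minima at the two ends of the path at B3LYP/def2-SVP//B3LYP-D3(BJ)/def2-SVP in the gas phase. Then comes a 7.5 kcal/mol reaction energy in electronic energy between the minima at the two ends of the path at M06-2X/def2-TZVP//B3LYP-D3(BJ)/def2-SVP in the gas phase. The series closes with an 8.2 kcal/mol reaction energy in electronic energy between the minima at the two ends of the path at ωB97M-V/def2-TZVP//B3LYP-D3(BJ)/def2-SVP in the gas phase.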